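The reactant side holds a single molecule, a hexadiene chain that carries a cyclopropyl ring on one of its two saturated inner carbons. The whole step, with labels on the reacting atoms, is `C1CC1[C@@H:6]([CH2:4][CH:7]=[CH2:1])[CH:9]=[CH2:2]>>C1CC1/[CH:6]=[CH:9]\[CH2:2][CH2:1][CH:7]=[CH2:4]`. C6 is the stereocentre: it bears the three-membered ring, the vinyl group made of C9 and C2, and the methylene carbon C4. C4 leads on to the second vinyl unit, C7 and its terminal methylene C1. The two chain ends, C1 and C2, are unbonded in the reactant.

Reading forward from the drawing, C1-C2 forms and C4-C6 breaks. C7-C4 rises to a double bond and C6-C9 rises to a double bond, while C1-C7 drops to a single bond and C9-C2 drops to a single bond. In the product the cyclopropyl ring is untouched and stands on an alkene carbon, C6, of a double bond drawn cis. At the transition state the reacting atoms form a ring of six atoms, in the chair shape.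

All six reacting atoms are carbons, and the drawing places a formal charge on none of them. How is the charge distributed over them at the ends of the path and at the transition state?

Reactant end of the path, transition state, product end: in that order, the labelled atoms' IAO charges, at B3LYP-D3(BJ)/def2-SVP, in e: C1 -0.29, -0.26, -0.23; C7 -0.11, -0.15, -0.11; C4 -0.23, -0.26, -0.29; C6 -0.09, -0.10, -0.13; C9 -0.12, -0.16, -0.15; C2 -0.30, -0.26, -0.23.

For the approach to the saddle point, the labelled atoms' charges hardly change on the way to the transition state: none by as much as 0.05 e. That statement covers the two terminal methylene carbons C1 and C2, the inner alkene carbons C7 and C9, the allylic methylene C4 and the ring-bearing C6 alike.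

The bonds are the next matter. How far has each of the six come at the transition state?

In the order reactant end of the path, transition state, product end, the bonds that change have these Wiberg orders (IAO basis, at B3LYP-D3(BJ)/def2-SVP): C1-C2 0.00, 0.44, 0.98; C4-C6 0.97, 0.45, 0.00; C7-C4 1.03, 1.43, 1.97; C6-C9 1.01, 1.39, 1.89; C1-C7 1.97, 1.46, 1.03; C9-C2 1.97, 1.47, 1.03.

Two of these bonds are the single bonds exchanged in the step: the new link between the chain ends, C1-C2, and the old link, C4-C6, between the methylene carbon and the carbon that bears the cyclopropyl ring. On their progress, the bonds that form or break have come about equally far at the transition state: between 45% and 54% of their change in bond order. Expressed as one index, the synchronicity at the transition state is 0.92: it is counted only over the bonds that form or break (C1-C2 and C4-C6), not over those that only change their order, and 1 would mean that all of them have gone through the same share of their change in bond order. The four remaining bonds, which only change their order, lie outside that index.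

What remains open is the height of the saddle point. For this step the calculation gives a barrier of 38.6 kcal/mol in electronic energy above the reactant at its lowest located minimum at ωB97M-V/def2-TZVP//B3LYP-D3(BJ)/def2-SVP in the gas phase.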